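Both channels share one reactant, `C/[CH:4]=[C:8](\C)[CH:6]=O`. In it, C4 bears a methyl group and one hydrogen and is joined by a double bond to C8. C8 bears a methyl group of its own and is bonded to C6. C6 is the carbon of the aldehyde group, with its oxygen and one hydrogen. Both channels shift one hydrogen between C4 and C6, and the oxygen stays on C6 in every product drawn. At both transition states the reacting atoms form a ring of four atoms: C4, C8, C6 and the hydrogen.

Where do the channels part? They part at the hydrogen concerned. Channel 1 is drawn as `C/[CH:4]=[C:8](\C)[CH:6]=O>>C[CH2:4][C:8](C)=[C:6]=O`.

Here H6 sits on C6 in the reactant. C4-H6 forms and C6-H6 breaks. C8-C6 rises to a double bond, and C8-C4 drops to a single bond. The product is one molecule, `C[CH2:4][C:8](C)=[C:6]=O`: C6 is doubly bonded to both C8 and oxygen, and C4 now carries two hydrogens beside its methyl group.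

Channel 2 is drawn as `C/[CH:4]=[C:8](\C)[CH:6]=O>>C[C:4]#[C:8]C.O=[CH2:6]`.

Here H4 sits on C4 in the reactant. C6-H4 forms and C4-H4 breaks. C8-C6 breaks as well, and C8-C4 rises to a triple bond. The product side is two molecules, `CC#CC` and `C=O`. In channel 1 one bond forms and one breaks; in channel 2 one forms and two break.

That leaves three questions. How far has each changing bond come at each saddle point? How high is each barrier? What sets the two transition states apart?

Take the bonds of channel 1. On the measure used: the bond orders are of Wiberg's kind, in the IAO basis, at B3LYP-D3(BJ)/def2-SVP on the data set's geometries. Each share given here is a share of that bond's change between reactant and product, read at the one saddle point. For the two bonds to H6: C4-H6 has made 42% of its change in bond order at the transition state of channel 1, and C6-H6 has made 49% of its change in bond order. On average the two forming and breaking bonds stand at 46% of their change in bond order.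

Channel 2 has three such bonds to ask about. For the two bonds to H4: C6-H4 has made 69% of its change in bond order at the transition state of channel 2, and C4-H4 has made 78% of its change in bond order. The carbon-carbon bond that breaks has its own share: C8-C6 has made 31% of its change in bond order. On average the three forming and breaking bonds stand at 59% of their change in bond order.

How high does each saddle point stand? The energies are the RGD1 data set's own, at B3LYP-D3/TZVP; the set assigned each saddle point to its reaction with a trained classifier and reports no path followed from any of them at a DFT level; bond orders and charges are ours, at B3LYP-D3(BJ)/def2-SVP on the data set's geometries. A word on the energies: what follows is electronic energy at B3LYP-D3/TZVP in the gas phase wherever nothing else is named, with each barrier counted from the reactant as the data set optimised it on its own. Going from channel 1 to channel 2 raises the barrier in electronic energy at B3LYP-D3/TZVP in the gas phase (above the reactant as the data set optimised it on its own) by 20.0 kcal/mol, from 70.5 kcal/mol to 90.5 kcal/mol. No winner is named among these channels: the data set holds further channels from this reactant that are not told here.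

And how do the two product sides compare? The reaction energy in electronic energy at B3LYP-D3/TZVP in the gas phase (between the molecules of the two sides, each as the data set optimised it on its own) on channel 1, 6.5 kcal/mol, is lower than that on channel 2, 44.7 kcal/mol.

Now the transition states side by side. Where does each stand between its reactant and its product? The transition state is central in both channels.

How evenly have the changing bonds come at each saddle point? The synchronicity at the transition state of channel 2, 0.76, is smaller than that at the transition state of channel 1, 0.93.

Channel 2 holds the one carbon-carbon bond that breaks, C8-C6, beside its two bonds to hydrogen. How does C8-C6 stand against each of them? At the transition state of channel 2, C8-C6 is less advanced than C6-H4, and C4-H4 is further along than C8-C6 at the transition state of channel 2.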